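Notes to self on this step. The drawing: `C(CCC[C@H]1C(CCCC1)=O)O[C@H]1[C@@H:6](OS(=O)(=O)N)[C@@H:3](C[C@@H](O)C1)[O:8][C:7](C)=[O:1]>>[OH:1][C:7](C)=[O:8].[C:6]1([C@@H](C[C@H](O)C[CH:3]=1)OCCCC[C@H]1C(=O)CCCC1)OS(=O)(N)=O`. C3 carries the acetate through O8, and in that acetate C7 is the carbonyl carbon and O1 the carbonyl oxygen. C6 is bonded to C3 and carries H6 and the sulfamate group. The other ring neighbour of C6 carries the ether oxygen with its long chain, and that chain finishes in a ketone ring. The ring of the reacting part has six carbons, with a free hydroxyl group on one of them.

As drawn, the step is a loss of acetic acid from an acetate. Reading the two sides against each other, O1-H6 forms, while O8-C3 and C6-H6 break. C7-O1 drops to a single bond. C7-O8 turns into a double bond, and so does C3-C6. All of this belongs to one elementary step, and the carbonyl oxygen O1 of the leaving group is the atom that receives H6.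

Open questions. How long are the three bonds at the saddle point? Is H6 nearer to O1 or to C6? The calculation yields O1-H6 measuring 1.28 Å and O8-C3 at 2.01 Å and C6-H6 at 1.32 Å in the transition structure. For comparison, the two breaking bonds come in as O8-C3 at 1.46 Å at the reactant end and C6-H6 at 1.09 Å at the path's start. On the acid side, the new bond has O1-H6 of length 0.97 Å at the path's end.

One convention here: bond orders are Wiberg values, by GFN2-xTB. What do the bonds to H6 look like in these terms? They show an O1-H6 bond order of 0.39 at the saddle point and a C6-H6 bond order of 0.43. And the bond to the leaving oxygen? The computed value is an O8-C3 bond order of 0.30. Inside the acetate, C7 has a C7-O1 bond order of 1.39 and a C7-O8 bond order of 1.50. The ring bond has a C3-C6 bond order of 1.33.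

How high is the step, and where does it finish? For the energies, values are gas-phase electronic energy, measured from the minimum at the start of the path. The coordinates and energies come from a neural network potential named OrbMol v2. The potential stands in for ωB97M-V in def2-TZVPD. Each electronic energy carries a correction from a small network taught on like steps at the potential's target DFT level. This step has a barrier that comes to 46.3 kcal/mol. Its balance is a reaction energy that comes to 7.1 kcal/mol from one end of the path to the other, with the products together as one complex. The barrier rests on one initial conformer. Zero-point energy is left out of the electronic energies, and a hydrogen moves in this step.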